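Which bonds have to be made, and which broken, in `CCC[C:3]#[N+:7][S-:1].CS[C:5](C)=[CH2:6]>>CCC[C:3]1=[N:7][S:1][C@@:5](C)(SC)[CH2:6]1`? As drawn, from left to right, this step is a 1,3-dipolar cycloaddition of a nitrile sulfide to an alkene. You need two new bonds: C3-C6, from the nitrile carbon to the methylene end of the alkene, and S1-C5, from the sulfur to the substituted carbon of the alkene. And what goes? No pair of atoms comes apart. C3-N7 drops to a double bond, and C6-C5 drops to a single bond.

Now take the two molecules on the left. The first is the nitrile sulfide, with a propyl chain on C3 and a triple bond from C3 to N7. N7 carries a formal positive charge, and the terminal sulfur S1 carries a formal negative charge. The second is an alkene. Its C5 bears a methyl group and a methylthio group, and its C6 is a methylene end with two hydrogens.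

What do you find on the right? One molecule, built on a five-membered ring of three carbons, one nitrogen and one sulfur. How many atoms does each partner give to that ring? The nitrile sulfide gives three, C3, N7 and S1, and the alkene gives two, C5 and C6. What has become of the formal charges? The product as drawn carries none. C5, with its methyl and methylthio groups, is now a stereocentre, drawn with one defined configuration.

In this class two molecules become one; everything here is at B3LYP-D3(BJ)/def2-SVP in the gas phase, the geometries and harmonic frequencies too; the two reaction energies told here are taken between the separate, relaxed molecules of the two sides, as the product side's energy less the reactant side's. A correction of +3.5 kcal/mol leads from this step's reaction energy of -44.7 kcal/mol in electronic energy to -41.2 kcal/mol with zero-point energy. Zero-point energy is what vibrations hold even at absolute zero; where two molecules join, part of their translation and rotation turns into new vibrations, which add to the product side's zero-point energy. Class aside, over 22,029 computed steps in which two molecules become one, none larger than 28 non-hydrogen atoms, the middle one of the corrections is +4.5 kcal/mol; four in five stay between +3.4 kcal/mol and +5.6 kcal/mol; for a similar step of a class not counted here: add 4.5 kcal/mol to its electronic reaction energy; margin 1.1 kcal/mol. That count is mostly of cycloadditions, though, and a whole class of any kind can lie outside its margin. In this one class 792 steps are counted: median correction +3.8 kcal/mol, four fifths of them between +3.3 kcal/mol and +4.6 kcal/mol; this step's own correction lies inside that range. The class's rule gives a further step's reaction energy with zero-point energy as its electronic reaction energy plus 3.8 kcal/mol, give or take 0.8 kcal/mol (how far that range reaches from its median); a margin here is on the correction alone, not on the reaction energy's own accuracy. The coarser rule, worked on this step, gives -40.2 kcal/mol where the calculation has -41.2 kcal/mol: 1.0 kcal/mol apart, inside the coarser rule's margin of 1.1 kcal/mol. Worked with the class's median, -44.7 kcal/mol plus 3.8 kcal/mol comes to -40.9 kcal/mol, 0.3 kcal/mol from the computed -41.2 kcal/mol, inside the class's margin of 0.8 kcal/mol; here the class's rule comes nearer.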